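Given `FC(F)(F)[C:6]#[CH:1].C[S:4][OH:3]>>C[S@@:4]([C:6](C(F)(F)F)=[CH2:1])=[O:3]`, the forecaster pictured a single motion across the triple bond, with S4 adding to C6 and H3 moving from O3 to C1. As drawn, from left to right, this step is a syn addition of a sulfenic acid to an alkyne over five centres, giving the vinyl sulfoxide. Partner A is `[CH:1]#[C:6]C(F)(F)F`, which bears C1 and C6, and partner B is `C[S:4][OH:3]`, which bears O3, S4 and H3.

Read off the drawing, C6 is the alkyne carbon that carries the trifluoromethyl group, and C1 is the terminal carbon with its own hydrogen. S4 carries a methyl group and O3, and O3 carries H3. The hydrogen has to travel from the oxygen of one molecule to a carbon of the other. On the product side C1-H3 and C6-S4 are new bonds and O3-H3 is lost. C1 and C6 are now joined by a double bond, C1 has become a methylene end, and O3 stays on S4 as a double-bonded oxygen.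

The forecaster reasoned that the trifluoromethyl group would pull electron density out of the triple bond. Sulfur should then act as the nucleophilic end of partner B and attack C6, and the proton from O3 should quench the negative charge growing at C1. The forecaster expected the new sulfur-oxygen double bond and the loss of the triple bond to release energy, and it reasoned that this release would keep the barrier down. Bending the linear alkyne and lining up the reacting atoms in a cycle should cost energy on the other side, and hydrogen transfer from oxygen to carbon should be sluggish. The forecaster judged the barrier from this balance. For the geometry, H3 should sit closer to O3 than to C1, with the O3-H3 bond stretched moderately and the C1-H3 bond still long. The forecaster concluded that the transition state would be central.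

What does the saddle point look like? The calculation locates it with a single imaginary frequency of 367i cm-1. C1-H3 makes up 61% of the stretching of the three forming and breaking bonds in the imaginary mode. C6-S4 makes up 20% of the stretching of the three forming and breaking bonds in the imaginary mode. O3-H3 makes up 19% of the stretching of the three forming and breaking bonds in the imaginary mode.

Take the bond that breaks. The path opens with an O3-H3 distance of 0.97 Å at the reactant end of the path, and the saddle point has an O3-H3 distance of 1.08 Å at the transition state. The forecast of 1.20 Å for O3-H3 is 0.12 Å longer than the calculated value.

Now the bond that forms to the same hydrogen. The path ends with a C1-H3 distance of 1.10 Å at the product end of the path, and the saddle point has a C1-H3 distance of 1.58 Å at the transition state. The forecast of 1.45 Å for C1-H3 is 0.13 Å shorter than the calculated value.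

The new carbon-sulfur bond shows a C6-S4 distance of 2.32 Å, on the way to a C6-S4 distance of 1.84 Å at the product end of the path.

Lengths give one view of the saddle point, and the electrons give another. By bond order is meant the Wiberg bond order in the IAO basis, by charge the IAO charge, at B3LYP-D3(BJ)/def2-SVP. The three reacting bonds show a bond order of 0.26 for C1-H3 at the transition state, a bond order of 0.39 for C6-S4 and a bond order of 0.61 for O3-H3. The carbon-carbon bond of the alkyne has a bond order of 2.39 for C1-C6. Measured against the whole change, C1-H3 has covered 27% of the way to its product bond order, and O3-H3 has covered 28% of the way to its product bond order. C6-S4 has covered 46% of the way to its product bond order. C6-S4 is further along than C1-H3 at the transition state. In the same comparison, at the transition state, C6-S4 is further along than O3-H3, and at the transition state, O3-H3 and C1-H3 are about equally far along. On average the three forming and breaking bonds stand at 34% of their change in bond order at the transition state. The blind forecast that the transition state would be central does not hold: this is an early transition state.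

As for the course of the reaction, the path has a single stage, and along the path O3-H3 and C1-H3 change together.

Has charge crossed from one molecule to the other? In the calculation, partner B has given up 0.26 e of charge at the transition state, and partner A has taken up 0.26 e of charge at the transition state. The sulfur starts as S4 with a charge of 0.34 e at the reactant end of the path and comes to the saddle point as S4 with a charge of 0.65 e at the transition state.

The energies come next. The level is ωB97M-V/def2-TZVP//B3LYP-D3(BJ)/def2-SVP in the gas phase and the energies are given in enthalpy, unless something else is named; a barrier is counted from the separated molecules. The frontier orbitals of the alkyne place the HOMO of partner A at -8.9 eV at B3LYP-D3(BJ)/def2-SVP and the LUMO of partner A at -0.3 eV at B3LYP-D3(BJ)/def2-SVP. Those of the sulfenic acid place the HOMO of partner B at -6.1 eV at B3LYP-D3(BJ)/def2-SVP and the LUMO of partner B at -0.1 eV at B3LYP-D3(BJ)/def2-SVP. The gap from the HOMO of partner A to the LUMO of partner B at B3LYP-D3(BJ)/def2-SVP, 8.8 eV, is larger than the gap from the HOMO of partner B to the LUMO of partner A at B3LYP-D3(BJ)/def2-SVP, 5.8 eV.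

Bringing the two molecules into the shape of the saddle point has a price. The electronic distortion energy of partner A at B3LYP-D3(BJ)/def2-SVP in the gas phase, 18.4 kcal/mol, is larger than that of partner B, 9.7 kcal/mol. Against that cost stands an electronic interaction energy of -26.3 kcal/mol between the two distorted partners at the transition state at B3LYP-D3(BJ)/def2-SVP in the gas phase.

What does the whole step come to, from one side of the drawing to the other? The calculation arrives at a reaction energy in enthalpy between the separate, relaxed molecules of the two sides at ωB97M-V/def2-TZVP//B3LYP-D3(BJ)/def2-SVP in the gas phase that comes to -34.3 kcal/mol.

How high, then, is the climb on the way there? Keeping the structures of the saddle point and of the minima on both sides as B3LYP-D3(BJ)/def2-SVP gave them, the barrier in enthalpy above the separated molecules in the gas phase is 2.9 kcal/mol at B3LYP-D3(BJ)/def2-TZVP, 5.7 kcal/mol at M06-2X/6-31G(d) and 6.3 kcal/mol at ωB97M-V/def2-TZVP. The blind forecast of 22.0 kcal/mol for the barrier in enthalpy above the separated molecules at ωB97M-V/def2-TZVP//B3LYP-D3(BJ)/def2-SVP in the gas phase lies 15.7 kcal/mol over the calculated value.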